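How high is the climb when these two molecules join, and where along the path does its top lie?

Begin with the drawing, `O=c1o[cH:9][cH:2][cH:4][cH:8]1.COC(OC)[CH:5]=[CH2:7]>>COC(OC)[C@H:5]1[C@@H:8]2C(=O)O[C@@H:9]([CH:2]=[CH:4]2)[CH2:7]1`, and read off the groups on the reacting atoms. In the ring partner, `O=c1[cH:8][cH:4][cH:2][cH:9]o1`, C9 sits next to the ring oxygen, and C8 sits next to the carbonyl carbon of the lactone. C2 and C4 link C9 to C8 along the ring. In the alkene, `[CH2:7]=[CH:5]C(OC)OC`, C5 carries an acetal carbon with two methoxy groups, and C7 is a bare methylene end. Now match the ends: C8-C5 forms and C9-C7 forms, two new bonds in all. In the same step C5-C7 drops to a single bond and C4-C2 rises to a double bond. As drawn, from left to right, this step is a Diels-Alder reaction of a 2-pyrone with an alkene.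

Before any number, think what someone holding only these structures would say. The forecaster reasoned that the alkene would be nearly neutral and that the lactone ring would be a reluctant diene. It expected a barrier above that of an activated alkene meeting an ordinary diene. It reasoned that C7 would be the easier carbon to reach, and it mistook C9 for the more nucleophilic end of the diene, which in this pyrone is C8. C9-C7 should then change before C8-C5, because C5 carries the acetal. The forecaster expected one stage, with a single transition state and no intermediate. The forecaster judged that a moderately exothermic step should put the transition state at the centre of the path.

Now to the calculation, one question at a time. What follows is electronic energy at B3LYP-D3(BJ)/def2-SVP in the gas phase wherever nothing else is named, with each barrier counted from the complex of the two partners. The bond orders are of Wiberg's kind, in the IAO basis.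

Keep your eye on C8-C5 and C9-C7 here: 23% into the stretch of the path in which the bonds change, the electronic energy at B3LYP-D3(BJ)/def2-SVP in the gas phase stands at 15.5 kcal/mol above the complex of the two partners; C8-C5 is 2.51 Å long (bond order 0.12), C9-C7 is 2.38 Å long (0.15).

Where does the transition state lie? The transition state lies at 47% of the stretch of the path in which the bonds change. The blind forecast that the transition state would be central does not hold: judged by how far the bond changes have come, the transition state is early.

How high does that point stand? The calculation gives a barrier in electronic energy above the complex of the two partners at ωB97M-V/def2-TZVP//B3LYP-D3(BJ)/def2-SVP in the gas phase that comes to 23.9 kcal/mol. Beside it stands a barrier in electronic energy above the complex of the two partners at B3LYP-D3(BJ)/def2-SVP in the gas phase that comes to 20.9 kcal/mol. The blind forecast of 23.0 kcal/mol for the barrier in electronic energy above the complex of the two partners at B3LYP-D3(BJ)/def2-SVP in the gas phase came out 2.1 kcal/mol too high.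

Do C9-C7 and C8-C5 change together or one after the other? The blind forecast that C9-C7 would change before C8-C5 along the path has the numbers leaning in its favour: they put C9-C7 ahead, though not by enough on every measure for a firm call.

How many stages does the path run in? The forecast that the path would run in one stage holds: the path runs in one stage.

Now C8-C5 and C9-C7 once more: 98% into the stretch of the path in which the bonds change, the electronic energy at B3LYP-D3(BJ)/def2-SVP in the gas phase stands at 10.7 kcal/mol below the complex of the two partners; C8-C5 is 1.77 Å long (bond order 0.86), C9-C7 is 1.60 Å long (0.95). At 98% of that stretch the path is not yet at its end: the energy there lies 9.7 kcal/mol above the minimum at the product end of the path. Last comes a reaction energy in electronic energy between the minima at the two ends of the path at B3LYP-D3(BJ)/def2-SVP in the gas phase that comes to -20.4 kcal/mol.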